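Before trusting any barrier, ask what the molecules themselves show. The diene `C[C:4](=[CH2:1])[C:9](F)=[CH2:5]` carries a methyl group on C4 and a fluorine on C9; its two ends, C1 and C5, are plain methylene groups. The aldehyde `CC[CH:6]=[O:2]` has an ethyl group on C6, and O2 bears nothing else. In the product `CC[C@H:6]1[CH2:5][C:9](F)=[C:4](C)[CH2:1][O:2]1` the ethyl-bearing C6 is joined to C5 and O2 to C1, so a six-membered ring with one oxygen is drawn.

What has to happen to the bonds? C5-C6 forms and C1-O2 forms. C5-C9 drops to a single bond, C4-C1 drops to a single bond, and C6-O2 drops to a single bond, while C9-C4 rises to a double bond between the fluorine-bearing and the methyl-bearing carbon. At the saddle point the reacting atoms form a ring of six atoms, in the exo arrangement. That saddle point and the minima on both sides were optimised at B3LYP-D3(BJ)/def2-SVP; the remaining levels are single points on those geometries.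

How high is the barrier, and how does its value depend on the level named beside it? A convention is needed here: what follows is electronic energy at B3LYP-D3(BJ)/def2-SVP in the gas phase wherever nothing else is named, with each barrier counted from the separated molecules. For the geometry's own level the answer is a barrier in electronic energy above the separated molecules at B3LYP-D3(BJ)/def2-SVP in the gas phase that comes to 22.5 kcal/mol. What lies on the product side? The computed answer is a reaction energy in electronic energy between the separate, relaxed molecules of the two sides at B3LYP-D3(BJ)/def2-SVP in the gas phase that comes to -27.2 kcal/mol.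

What does the next level say of the same step? It yields a barrier in electronic energy above the separated molecules at M06-2X/6-31G(d)//B3LYP-D3(BJ)/def2-SVP in the gas phase that comes to 24.8 kcal/mol. As for the difference, set against B3LYP-D3(BJ)/def2-SVP, M06-2X/6-31G(d)//B3LYP-D3(BJ)/def2-SVP raises the barrier, counted from the separated molecules, by 2.3 kcal/mol, both in electronic energy in the gas phase. Beside it stands a reaction energy in electronic energy between the separate, relaxed molecules of the two sides at M06-2X/6-31G(d)//B3LYP-D3(BJ)/def2-SVP in the gas phase that comes to -33.1 kcal/mol.

Then come the two levels with the triple-zeta basis set. One of them returns a barrier in electronic energy above the separated molecules at ωB97M-V/def2-TZVP//B3LYP-D3(BJ)/def2-SVP in the gas phase that comes to 27.6 kcal/mol, and set against B3LYP-D3(BJ)/def2-SVP, ωB97M-V/def2-TZVP//B3LYP-D3(BJ)/def2-SVP raises the barrier, counted from the separated molecules, by 5.1 kcal/mol, both in electronic energy in the gas phase. Its companion number is a reaction energy in electronic energy between the separate, relaxed molecules of the two sides at ωB97M-V/def2-TZVP//B3LYP-D3(BJ)/def2-SVP in the gas phase that comes to -27.4 kcal/mol.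

And the remaining level? Here the calculation finds a barrier in electronic energy above the separated molecules at ωB97X-D/def2-TZVP//B3LYP-D3(BJ)/def2-SVP in the gas phase that comes to 28.5 kcal/mol. With it goes a reaction energy in electronic energy between the separate, relaxed molecules of the two sides at ωB97X-D/def2-TZVP//B3LYP-D3(BJ)/def2-SVP in the gas phase that comes to -26.6 kcal/mol. On the barrier, set against B3LYP-D3(BJ)/def2-SVP, ωB97X-D/def2-TZVP//B3LYP-D3(BJ)/def2-SVP raises the barrier, counted from the separated molecules, by 6.0 kcal/mol, both in electronic energy in the gas phase.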